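The question: for `C=C/[CH:1]=[N+:3](/C)[CH2-:2].COC[C:6]#[CH:8]>>C=C[C@@H:1]1[N:3](C)[CH2:2][CH:8]=[C:6]1COC`, which bonds change, how high is the barrier and what does the transition state look like?

On seeing the structures, the forecaster thought of a high-energy dipole with negative charge spread over its two end carbons beside a positive nitrogen. The step drawn here, read from left to right, is a 1,3-dipolar cycloaddition of an azomethine ylide to an alkyne. Partner A is `C=C/[CH:1]=[N+:3](\[CH2-:2])C`, which bears C1, C2 and N3, and partner B is `[CH:8]#[C:6]COC`, which bears C6 and C8. As drawn, C1 bears the vinyl group, C2 is a methylene end, N3 carries a methyl group, C6 bears the methoxymethyl group and C8 bears a hydrogen. Two bonds form, C1-C6 and C2-C8, and they close a five-membered ring that holds N3 and a double bond between C6 and C8, while C1-N3 drops from a double to a single bond.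

The forecaster reasoned that a dipole of this kind should add to the alkyne readily. It thought the vinyl group on C1 would spread the charge into the side chain and stabilise the dipole somewhat. The barrier should then stand above that of a bare ylide, though not by a great deal. The forecaster judged the unsubstituted methylene carbon C2 to be the freer end, with its share of the charge concentrated. It judged the hydrogen-bearing alkyne carbon C8 more accessible and more electrophilic than C6. C1 was thought to give up its conjugation reluctantly, and the forecaster reasoned that both atoms of C1-C6 being substituted would hold that bond back. C2-C8 should therefore be the shorter forming bond at the transition state, with C1-C6 the longer one. The forecaster expected an early, reactant-like transition state with long forming bonds, because a charge-separated dipole turning into a neutral ring should release a great deal of energy.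

What does the path do? Along the path the bonds change in one stage. The optimised saddle point has a C2-C8 distance of 2.34 Å at the transition state. The forecast of 2.25 Å for C2-C8 came out 0.09 Å too short, which counts as a hit. For the other forming bond the calculation has a C1-C6 distance of 2.65 Å. The forecast of 2.50 Å for C1-C6 came out 0.15 Å too short, which counts as a hit. In the finished ring the calculation has a C1-C6 distance of 1.52 Å at the product end of the path and a C2-C8 distance of 1.50 Å.

The bond orders are of Wiberg's kind, in the IAO basis and the charges are IAO charges, at B3LYP-D3(BJ)/def2-SVP. The two forming bonds show a bond order of 0.15 for C1-C6 at the transition state and a bond order of 0.26 for C2-C8. The bonds already present stand at a bond order of 1.28 for C1-N3, a bond order of 1.33 for N3-C2 and a bond order of 2.60 for C6-C8. How far have the bonds come at that point? C1-C6 has made 14% of its change in bond order, and C2-C8 has made 24% of its change in bond order. On average the two forming bonds stand at 19% of their change in bond order. The same saddle point has a synchronicity of 0.75 at the transition state. The blind forecast that the transition state would be early holds: the transition state is early.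

Now the energies. Unless something else is named, an energy here is an enthalpy at ωB97M-V/def2-TZVP on geometries from B3LYP-D3(BJ)/def2-SVP in the gas phase and a barrier is counted from the complex of the two partners. Reaching this shape takes 5.3 kcal/mol of electronic energy to distort partner A into its transition-state shape at B3LYP-D3(BJ)/def2-SVP in the gas phase. Partner B needs 6.1 kcal/mol of electronic energy to distort partner B into its transition-state shape at B3LYP-D3(BJ)/def2-SVP in the gas phase. Against that cost stands an electronic interaction energy of -14.7 kcal/mol between the two distorted partners at the transition state at B3LYP-D3(BJ)/def2-SVP in the gas phase. Over the whole step comes a reaction energy that comes to -74.8 kcal/mol in enthalpy between the minima at the two ends of the path at ωB97M-V/def2-TZVP//B3LYP-D3(BJ)/def2-SVP in the gas phase. How high is the barrier? The barrier in enthalpy above the complex of the two partners in the gas phase, always with the saddle point and the minima on both sides as optimised at B3LYP-D3(BJ)/def2-SVP, comes to 3.5 kcal/mol at B3LYP-D3(BJ)/def2-SVP, 4.4 kcal/mol at B3LYP/6-31G(d), 5.6 kcal/mol at ωB97X-D/6-311+G(d,p), 6.1 kcal/mol at ωB97X-D/def2-TZVP and 4.7 kcal/mol at ωB97M-V/def2-TZVP. The blind forecast of 11.0 kcal/mol for the barrier in enthalpy above the complex of the two partners at ωB97M-V/def2-TZVP//B3LYP-D3(BJ)/def2-SVP in the gas phase came out 6.3 kcal/mol too high.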